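Here is the step, `C[C:1](=[CH:5][C:4](C)(C)[CH3:6])[CH3:3]>>C[C:1]([CH:5]=[C:4](C)C)=[CH2:3].[CH4:6]`, and the bonds to name are these: C6-H3 has to be made, and C3-H3 and C4-C6 have to be broken.

The steps of its class are taken from two public data sets and computed anew: those in which the same pattern of bonds between the same elements forms, breaks and changes in order.

What are you looking at on the left? One molecule, an alkene of eight carbon atoms, `C[C:1]([CH3:3])=[CH:5][C:4](C)(C)[CH3:6]`. Its double bond joins C1 to C5. C1 carries two methyl groups, and one of them is C3, with H3 among its three hydrogens. C5 carries one hydrogen and is joined to C4. And C4? It is a quaternary carbon: besides C5 it bears three methyl groups, and one of them is C6. So the carbons that take part run as a chain, from C3 over C1 and C5 to C4, and from there to C6. Every reacting atom is a carbon except H3; the molecule has no heteroatom, and no formal charge stands on any atom as drawn. Which groups take no part in the bond changes as drawn? The second methyl group on C1 and the two unlabelled methyl groups on C4.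

Where does H3 end up? On C6, and C6 leaves the molecule with it: the two depart as methane, `[CH4:6]`. How many molecules is that? One goes in, two come out. The rest of the molecule is the diene `[CH2:3]=[C:1](C)[CH:5]=[C:4](C)C`, with seven carbon atoms: C3-C1 rises to a double bond, C1-C5 drops to a single bond and C4-C5 rises to a double bond. C3 is now a methylene end. At the saddle point the reacting atoms form a ring of six atoms: H3, C3, C1, C5, C4 and C6.

Counted from the minimum at the reactant end of the path: electronic energies, gas phase, geometries from B3LYP-D3(BJ)/def2-SVP throughout. The barrier of this step: 75.8 kcal/mol at B3LYP/def2-SVP; 74.8 kcal/mol at B3LYP-D3(BJ)/def2-SVP; the move, -1.0 kcal/mol. Its class, 30 steps computed alike, has a median of -1.1 kcal/mol for that change, with eight of ten from -1.5 kcal/mol to -0.6 kcal/mol: this step lies inside that span. Add the class's median to a barrier at B3LYP/def2-SVP: in eight of ten or more of these steps the sum lay within 0.5 kcal/mol of the barrier at B3LYP-D3(BJ)/def2-SVP; on a next step of the class allow for as much. For this step too the sum came within the allowance: 74.7 kcal/mol, 0.1 kcal/mol from its barrier at B3LYP-D3(BJ)/def2-SVP; with nothing added the two barriers lie 1.0 kcal/mol apart; this step is one of the 30 steps counted. On the same geometries the more reliable ωB97M-V/def2-TZVP gives this step a barrier of 83.6 kcal/mol.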